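Bonds to make in `COC(=O)[C:8](C#N)=[N+:4]=[N-:5].O=[N+]([O-])[CH:1]=[CH2:7]>>COC(=O)[C@:8]1(C#N)[N:4]=[N:5][C@H:1]([N+](=O)[O-])[CH2:7]1`: C8-C7 and N5-C1, both new. As drawn, from left to right, this step is a 1,3-dipolar cycloaddition of a diazo compound to an alkene.

The diazo compound is the left-hand molecule. Its carbon C8 carries a methyl ester group and a cyano group and has no hydrogen. C8 is double-bonded to N4, and N4 is double-bonded to N5, with the formal positive charge on N4 and the formal negative charge on N5. The alkene is nitroethene: C1 carries one hydrogen and the nitro group, C7 is a methylene end with two hydrogens, and a double bond joins the two.

On the diazo side, C8-N4 drops to a single bond. On the alkene side, C7-C1 drops to a single bond. N4-N5 is drawn double on both sides of the arrow. No bond is drawn as breaking outright. The new C8-C7 bond joins the carbon with the ester and cyano groups to the methylene end, and the new N5-C1 bond joins the terminal nitrogen to the carbon with the nitro group. At the saddle point the reacting atoms form a ring of five atoms, and the ester carbonyl group is s-trans to the reacting C8-N4 double bond.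

The product has a new five-membered ring. C8 now bears the ester group, the cyano group, N4 and C7. C1 bears the nitro group, its hydrogen, N5 and C7. N4 and N5 carry no formal charge in the product, and C8 and C1 are drawn as stereocentres.

Counted from the separated molecules; in this class two molecules meet at the saddle point; all at B3LYP-D3(BJ)/def2-SVP in the gas phase, the geometries and harmonic frequencies too. The energy that vibrations keep at absolute zero, the zero-point energy, differs between starting point and saddle point: that difference is added. 11.8 kcal/mol in electronic energy, 12.9 kcal/mol with zero-point energy: a correction of +1.1 kcal/mol. 641 reactions counted for the class: a median correction of +1.6 kcal/mol, four in five between +1.2 kcal/mol and +2.0 kcal/mol. A margin of 0.4 kcal/mol around the electronic barrier plus 1.6 kcal/mol took in at least four in five of these reactions: keep it for a further reaction. Here: 13.4 kcal/mol by the sum, 12.9 kcal/mol by the calculation: 0.5 kcal/mol apart, outside the margin.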